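`C[C:6](=O)[O:4]/[CH:7]=[N:1]/C(F)(F)F`

Two bonds to track, one made and one broken, N1-C6 and O4-C6, in this reaction: `C[C:6](=O)[O:4]/[CH:7]=[N:1]/C(F)(F)F>>C[C:6](=O)[N:1](C(F)(F)F)[CH:7]=[O:4]`. The step drawn here, read from left to right, is a Mumm rearrangement.

Notes for later, left side: this is one open-chain molecule, with no second partner anywhere. C6 is the acetyl carbon, carrying a methyl group and a carbonyl oxygen, and its remaining neighbour is O4. O4 bridges to C7, a carbon with one hydrogen on it, and C7 is double bonded to N1. N1 has two neighbours here: C7 and the carbon of the trifluoromethyl group.

Right side: this is again one molecule, an isomer of the left one, and it is an imide. N1 now has three carbon neighbours, which are C6, C7 and the trifluoromethyl carbon, and an acetyl group and a formyl group share that one nitrogen.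

Now the bond changes. N1-C6 forms and O4-C6 is lost: C6 passes from O4 to N1. C7-O4 rises to a double bond, which makes O4 the carbonyl oxygen of the formyl group. C7-N1 drops to a single bond.

A reaction energy is the difference between the reactant and the product, each at its lowest located minimum; the geometries come from B3LYP-D3(BJ)/def2-SVP and stay the same at both levels; all energies are electronic energies in the gas phase. This step's reaction energy reads -10.2 kcal/mol at B3LYP-D3(BJ)/def2-SVP and -7.5 kcal/mol at ωB97M-V/def2-TZVP: the reaction energy shifts by +2.7 kcal/mol. In this class, with 147 steps counted, the shift has its median at +2.3 kcal/mol; +1.5 kcal/mol to +3.1 kcal/mol holds eight of ten; this step is among those counted and lies inside that span. For a further step in this class, the reaction energy at ωB97M-V/def2-TZVP is estimated as the one at B3LYP-D3(BJ)/def2-SVP plus 2.3 kcal/mol, allowing 0.8 kcal/mol, that span's farthest reach from its median; the margin tells how well the one level can stand in for the other in this class, not how accurate either is. This step by the rule: -10.2 kcal/mol plus 2.3 kcal/mol comes to -7.9 kcal/mol; the calculation at ωB97M-V/def2-TZVP has -7.5 kcal/mol, a gap of 0.4 kcal/mol, inside the margin.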